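The diene `[CH2:6]=[CH:2]/[CH:3]=[CH:9]/C(F)(F)F` carries a trifluoromethyl group on C9, one terminus of its four-carbon chain C9, C3, C2, C6; the other terminus, C6, is a plain methylene end. In the partner `[CH2:8]=[CH:1]C=O` the aldehyde group sits on C1, and C8 is again a methylene end.

Which bonds must change? C6-C8 forms and C9-C1 forms, so a six-membered carbon ring closes. C2-C3 rises to a double bond, while C6-C2, C3-C9 and C8-C1 each drop to a single bond. In the product `O=C[C@H:1]1[CH2:8][CH2:6][CH:2]=[CH:3][C@H:9]1C(F)(F)F` the trifluoromethyl group and the aldehyde group stand on neighbouring ring carbons, C9 and C1. The saddle point studied is the endo one, with the aldehyde group s-cis to the C8-C1 double bond and the reacting atoms forming a ring of six.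

How high would one place the barrier from the structures alone? The forecaster reasoned that the aldehyde group makes its alkene a good acceptor. It reasoned that the trifluoromethyl group pulls down the donor level of the diene, so that the match between the partners should be weakened. The forecaster thought that joining the two substituted carbons would add a further cost, and it expected a barrier above that of an unsubstituted diene with the same partner.

And the energy released? The forecaster reasoned that two pi bonds are traded for two sigma bonds, which should release much energy. It expected the lost conjugation of the diene and the neighbouring substituents of the product to trim that release.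

A convention is needed now: energies are given in electronic energy at ωB97M-V/def2-TZVP//B3LYP-D3(BJ)/def2-SVP in the gas phase, unless something else is named, and a barrier is counted from the separated molecules. For the saddle point the calculation finds a barrier of 16.3 kcal/mol in electronic energy above the separated molecules at ωB97M-V/def2-TZVP//B3LYP-D3(BJ)/def2-SVP in the gas phase. The blind forecast of 24.5 kcal/mol for the barrier in electronic energy above the separated molecules at ωB97M-V/def2-TZVP//B3LYP-D3(BJ)/def2-SVP in the gas phase was 8.2 kcal/mol too high.

The two sides of the reaction are separated by a -44.2 kcal/mol reaction energy in electronic energy between the separate, relaxed molecules of the two sides at ωB97M-V/def2-TZVP//B3LYP-D3(BJ)/def2-SVP in the gas phase. On this quantity, the blind forecast of -36.0 kcal/mol for the reaction energy in electronic energy between the separate, relaxed molecules of the two sides at ωB97M-V/def2-TZVP//B3LYP-D3(BJ)/def2-SVP in the gas phase was 8.2 kcal/mol too high.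

What becomes of the same saddle point in other kinds of energy? With the vibrations at rest included, going from electronic energy to electronic energy with zero-point energy at B3LYP-D3(BJ)/def2-SVP in the gas phase raises the barrier, counted from the separated molecules, by 2.3 kcal/mol. Next comes the thermal step, where going from electronic energy to enthalpy at B3LYP-D3(BJ)/def2-SVP in the gas phase raises the barrier, counted from the separated molecules, by 1.2 kcal/mol.

The free energy follows, and here going from electronic energy to free energy (harmonic, 1 atm) at B3LYP-D3(BJ)/def2-SVP in the gas phase raises the barrier, counted from the separated molecules, by 15.7 kcal/mol, which leaves a barrier of 31.9 kcal/mol in free energy (harmonic, 1 atm) above the separated molecules at ωB97M-V/def2-TZVP//B3LYP-D3(BJ)/def2-SVP in the gas phase.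

The standard state of a free energy fixes the concentration or pressure at which every species is counted, and for dissolved species the usual choice is one mole per litre. In that state the harmonic value is a barrier of 30.1 kcal/mol in free energy (harmonic, 1 M) above the separated molecules at ωB97M-V/def2-TZVP//B3LYP-D3(BJ)/def2-SVP in the gas phase.

How are the low modes handled? Treating them differently yields a barrier of 32.4 kcal/mol in free energy (low modes after Grimme, 1 atm) above the separated molecules at ωB97M-V/def2-TZVP//B3LYP-D3(BJ)/def2-SVP in the gas phase.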